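Student: When a paper quotes a barrier for this loss of methane, how far does the number depend on the level that stands behind it?

Tutor: Let us begin with the bonds. In `O[CH:9]([C-:7]=[NH2+:5])[CH3:8]` the carbon C9 carries a hydroxyl group, the hydrogen H9, the methyl carbon C8 and the carbon C7, and C7 is joined to the nitrogen N5. The products are `[CH4:8]` and `O[C:9]#[C:7][NH2:5]`. To get there, C9-H9 breaks, C8-C9 breaks, and C8-H9 forms. The hydrogen that leaves C9 ends up on the very methyl group that leaves C9 as well, so both pieces of the methane come from one carbon atom. What stays is the chain from the oxygen through C9 and C7 to N5. In the drawing, C9-C7 goes from a single bond to a triple bond, N5-C7 drops to a single bond, and the formal charges on C7 and N5 vanish.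

At the saddle point three of the named atoms, C9, H9 and C8, form a ring, and the changes along the chain to N5 lie outside that ring. One step, then, with three bonds that are made or broken around a single carbon atom.

Now your question can be put in a sharper form. How high is the barrier at the level where the structures were found? And what does each other level give when it is applied as a single point to those same structures?

A word on conventions comes before any energy: what follows is electronic energy at B3LYP-D3(BJ)/def2-SVP in the gas phase wherever nothing else is named, with each barrier counted from the minimum at the reactant end of the path.

The saddle point and the two minima were optimised once, and for them the calculation gives a barrier of 72.5 kcal/mol in electronic energy above the minimum at the reactant end of the path at B3LYP-D3(BJ)/def2-SVP in the gas phase. The products' end of the path comes with a 14.9 kcal/mol reaction energy in electronic energy between the minima at the two ends of the path at B3LYP-D3(BJ)/def2-SVP in the gas phase.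

Take next the level whose name differs only by the missing dispersion term. It yields a barrier of 72.2 kcal/mol in electronic energy above the minimum at the reactant end of the path at B3LYP/def2-SVP//B3LYP-D3(BJ)/def2-SVP in the gas phase. Set against the geometry's own level, in electronic energy in the gas phase, the change from B3LYP-D3(BJ)/def2-SVP to B3LYP/def2-SVP//B3LYP-D3(BJ)/def2-SVP moves the barrier, counted from the minimum at the reactant end of the path, by 0.3 kcal/mol, which counts as about the same. For the two ends of the path it has a 13.0 kcal/mol reaction energy in electronic energy between the minima at the two ends of the path at B3LYP/def2-SVP//B3LYP-D3(BJ)/def2-SVP in the gas phase.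

Then come the two levels with the other basis set. One of them returns a barrier of 78.4 kcal/mol in electronic energy above the minimum at the reactant end of the path at M06-2X/def2-TZVP//B3LYP-D3(BJ)/def2-SVP in the gas phase, and in electronic energy in the gas phase, the change from B3LYP-D3(BJ)/def2-SVP to M06-2X/def2-TZVP//B3LYP-D3(BJ)/def2-SVP raises the barrier, counted from the minimum at the reactant end of the path, by 6.0 kcal/mol. Its value for the whole step is a 14.3 kcal/mol reaction energy in electronic energy between the minima at the two ends of the path at M06-2X/def2-TZVP//B3LYP-D3(BJ)/def2-SVP in the gas phase.

The remaining level finds a barrier of 78.2 kcal/mol in electronic energy above the minimum at the reactant end of the path at ωB97M-V/def2-TZVP//B3LYP-D3(BJ)/def2-SVP in the gas phase. Beside it stands an 18.5 kcal/mol reaction energy in electronic energy between the minima at the two ends of the path at ωB97M-V/def2-TZVP//B3LYP-D3(BJ)/def2-SVP in the gas phase. As for the distance from where we started, in electronic energy in the gas phase, the change from B3LYP-D3(BJ)/def2-SVP to ωB97M-V/def2-TZVP//B3LYP-D3(BJ)/def2-SVP raises the barrier, counted from the minimum at the reactant end of the path, by 5.7 kcal/mol.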